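Two methyl groups on one alkene carbon and an aldehyde group on the other are what stand out in `[CH:6]#[N+:2][CH2-:5].C[C:4](C)=[CH:9]C=O>>C[C:4]1(C)[CH2:5][N:2]=[CH:6][C@H:9]1C=O`. As drawn, from left to right, this step is a 1,3-dipolar cycloaddition of a nitrile ylide to an alkene.

The ylide, `[CH:6]#[N+:2][CH2-:5]`, is a chain of three heavy atoms. C6 is a carbon with one hydrogen, triply bonded to N2, which carries the formal positive charge. N2 is joined on its other side to C5, a methylene carbon that carries the formal negative charge. C6 and C5 are the two ends of the chain, and hydrogen is the only substituent on either of them. The alkene, `C[C:4](C)=[CH:9]C=O`, has its double bond between C4 and C9. C4 carries the two methyl groups and has no hydrogen. C9 carries one hydrogen and the aldehyde group, whose carbon is bonded directly to C9.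

Two bonds form in this step, each joining one end of the ylide to one end of the alkene. The new bond C6-C9 links the hydrogen-bearing end of the ylide to the alkene carbon with the aldehyde group. The new bond C5-C4 links the methylene end to the alkene carbon with the two methyl groups. C9-C4 drops to a single bond.

The product, `C[C:4]1(C)[CH2:5][N:2]=[CH:6][C@H:9]1C=O`, has a new five-membered ring made of C4, C5, N2, C6 and C9, and it carries no formal charges. The ylide's triple bond appears in this ring as a carbon-nitrogen double bond. C4 now bears two methyl groups and two ring carbon neighbours, and C9 is a stereocentre bearing the aldehyde group, drawn with one configuration.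

Electronic energies in the gas phase, barriers from the separated molecules; both levels on geometries from B3LYP-D3(BJ)/def2-SVP. This step's barrier reads 3.3 kcal/mol at B3LYP-D3(BJ)/def2-SVP and 4.7 kcal/mol at B3LYP-D3(BJ)/def2-TZVP, a move by +1.4 kcal/mol. The 102 steps of its class computed alike show +1.8 kcal/mol in the median for that change, eight of ten between +1.4 kcal/mol and +2.2 kcal/mol: this step lies at the lower edge of that span. In eight of ten or more of these steps the class's median, added to the barrier at B3LYP-D3(BJ)/def2-SVP, gave the barrier at B3LYP-D3(BJ)/def2-TZVP to within 0.4 kcal/mol: on a next step of the class computed alike allow for that much. On this step itself 3.3 kcal/mol with the median added gives 5.1 kcal/mol, 0.4 kcal/mol from the 4.7 kcal/mol at B3LYP-D3(BJ)/def2-TZVP: within that allowance.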